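`COC(=O)[C:5]#[N+:6][N-:4]C.CS(=O)(=O)[C:8](C)=[CH2:1]`

A methyl ester group sits on C5 of `COC(=O)[C:5]#[N+:6][N-:4]C`, and a methyl group sits on N4. N6 stands between C5 and N4, joined to C5 by a triple bond and to N4 by a single bond; it bears the formal positive charge and N4 the formal negative one. The other partner, `CS(=O)(=O)[C:8](C)=[CH2:1]`, has a double bond from C8 to C1. C8 carries a methyl group and a methylsulfonyl group, and C1 is a methylene end.

The step as drawn is `COC(=O)[C:5]#[N+:6][N-:4]C.CS(=O)(=O)[C:8](C)=[CH2:1]>>COC(=O)[C:5]1=[N:6][N:4](C)[C@@:8](C)(S(C)(=O)=O)[CH2:1]1`.

The step drawn here, read from left to right, is a 1,3-dipolar cycloaddition of a nitrile imine to an alkene.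

Two bonds form: C5-C1 joins the carbon with the ester group to the methylene end, and N4-C8 joins the methylated nitrogen to the carbon with the methylsulfonyl group. C1-C8 drops to a single bond, and C5-N6 drops to a double bond. The drawn product, `COC(=O)[C:5]1=[N:6][N:4](C)[C@@:8](C)(S(C)(=O)=O)[CH2:1]1`, has a ring of five atoms, C5, N6, N4, C8 and C1, with the ester group still on C5 and both the methyl group and the methylsulfonyl group on C8.

The two forming bonds are the ones to watch, with C5-C1 read beside N4-C8. The setting, unless another is named: electronic energy, B3LYP-D3(BJ)/def2-SVP, the gas phase, with a barrier measured from the complex of the two partners. Bond orders are Wiberg bond orders in the IAO basis and charges are IAO charges. Take the pairs C5 with C1 and N4 with C8: 1% of the way along the stretch of the path in which the bonds change, the electronic energy at B3LYP-D3(BJ)/def2-SVP in the gas phase lies 2.4 kcal/mol above the complex of the two partners; C5-C1 measures 2.58 Å (bond order 0.09), N4-C8 measures 2.71 Å (0.06).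

Where on the path does the transition state lie? The transition state is reached at 25% of the stretch of the path in which the bonds change.

How high is it? The calculation gives a barrier that comes to 4.3 kcal/mol in electronic energy above the complex of the two partners at B3LYP-D3(BJ)/def2-SVP in the gas phase. Beside it stands a barrier that comes to 7.3 kcal/mol in electronic energy above the complex of the two partners at ωB97M-V/def2-TZVP//B3LYP-D3(BJ)/def2-SVP in the gas phase.

Measured by the two forming bonds, is the transition state early or late? At the transition state the two forming bonds stand, on average, at 20% of their change in bond order; under 40% counts as early and over 60% as late, so it is early; the per cent of the stretch measures something else, the place on the way.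

Do C5-C1 and N4-C8 change together, or one after the other? Along the path C5-C1 changes before N4-C8.

At which point of the stretch does each of them reach the middle of its change? C5-C1 is half changed at 39% of the stretch of the path in which the bonds change, and N4-C8 is half changed at 58% of that stretch. The path has a single stage.

The path now runs on beyond the transition state. Back to C5-C1 and N4-C8: 73% of the way along the stretch of the path in which the bonds change, the electronic energy at B3LYP-D3(BJ)/def2-SVP in the gas phase lies 23.1 kcal/mol below the complex of the two partners; C5-C1 measures 1.57 Å (bond order 0.93), N4-C8 measures 2.01 Å (0.64). At 73% of that stretch the path is not yet at its end: the energy there lies 35.6 kcal/mol above the minimum at the product end of the path. The calculation finds a reaction energy of -58.7 kcal/mol in electronic energy between the minima at the two ends of the path at B3LYP-D3(BJ)/def2-SVP in the gas phase.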